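`C=[CH:3]C.N[N:2](N)[CH:1]=O`

Four bonds have to be made or broken, C3-C1, H3-N2, C3-H3 and N2-C1, in the reaction `C=[CH:3]C.N[N:2](N)[CH:1]=O>>C=[C:3](C)[CH:1]=O.N[NH:2]N`. The steps classed with this one are steps that start from two molecules, taken from a public data set and computed anew; they share one pattern of bonds with it: a carbon-carbon bond forms, a hydrogen-nitrogen bond forms, a carbon-hydrogen bond breaks and a carbon-nitrogen bond breaks. Membership goes by the changing bonds and by which of them share an atom, not by what else the molecules bear; the largest member has 10 non-hydrogen atoms. One reactant is propene, `C=[CH:3]C`, and its central carbon C3 carries the hydrogen H3, a methyl group and a double bond to a methylene end. The other reactant, `N[N:2](N)[CH:1]=O`, is a formamide in which the nitrogen N2 has three single bonds, two to amino nitrogens and one to the formyl carbon C1. C1 carries a hydrogen and a doubly bonded oxygen. No atom in either reactant bears a formal charge, and neither reactant contains a ring. C3-H3 and N2-C1 break, while C3-C1 and H3-N2 form, which hands the formyl group from N2 to C3 and H3 from C3 to N2. At the saddle point the reacting atoms C1, N2, H3 and C3 form a ring of four atoms. The new carbon-carbon bond makes `C=[C:3](C)[CH:1]=O`, in which C3 bears the formyl group, a methyl group and the double bond to the methylene end; the new bond from H3 to N2 makes `N[NH:2]N`, triazane, in which N2 bears the former H3 and the two amino nitrogens. Measured from the separated molecules, the two barriers share one level, B3LYP-D3(BJ)/def2-SVP in the gas phase, which also gave geometries and harmonic frequencies; in this class two molecules meet at the saddle point. To the electronic barrier is added the change in zero-point energy, the energy that a molecule's vibrations keep even at absolute zero. This step's barrier is 64.8 kcal/mol in electronic energy and 62.8 kcal/mol with zero-point energy: a correction of -2.0 kcal/mol. Four in five of 130 counted steps of the class show a correction from -2.6 kcal/mol to -0.4 kcal/mol, median -1.6 kcal/mol; this step's correction lies inside that range. The rule to carry over: electronic barrier less 1.6 kcal/mol gives the barrier with zero-point energy, within 1.2 kcal/mol for at least four in five counted steps. For this step the median correction gives 63.2 kcal/mol, the computed barrier 62.8 kcal/mol: a gap of 0.4 kcal/mol, inside the margin.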